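`COC(=O)[c:11]1[n:2][n:7][cH:6][n:10][n:9]1.C[C:5]#[C:1]Br`

Bonds to make: C11-C1 and C6-C5, both new on the product side of `COC(=O)[c:11]1[n:2][n:7][cH:6][n:10][n:9]1.C[C:5]#[C:1]Br>>COC(=O)[C@:11]12[N:2]=[N:7][C@H:6]([N:10]=[N:9]1)[C:5](C)=[C:1]2Br`. As drawn, from left to right, this step is a Diels-Alder reaction of an azine with an alkyne. No bond is gone outright, and the two molecules join into one product. The azine `COC(=O)[c:11]1[n:2][n:7][cH:6][n:10][n:9]1` is a six-membered ring of two carbons and four nitrogens, in the ring order C11, N2, N7, C6, N10, N9. C11 carries the methyl ester group and C6 carries a hydrogen. The alkyne `C[C:5]#[C:1]Br` has a triple bond between C1 and C5, with bromine on C1 and a methyl group on C5. The product `COC(=O)[C@:11]12[N:2]=[N:7][C@H:6]([N:10]=[N:9]1)[C:5](C)=[C:1]2Br` is a bicycle with C11 and C6 as its bridgeheads, joined by three two-atom bridges: N2 and N7, N9 and N10, C1 and C5. C1-C5 is drawn as a double bond in the product. C11-N2, C11-N9, N7-C6 and N10-C6 each drop to a single bond. N2-N7 and N9-N10 each rise to a double bond. By reaction energy is meant the difference between the separate, relaxed molecules of the two sides; all energies are electronic energies in the gas phase; the two levels differ in how the energy is computed, not in the structures: the geometries are those of B3LYP-D3(BJ)/def2-SVP. The reaction energy of this step is -44.1 kcal/mol at B3LYP-D3(BJ)/def2-SVP, -40.0 kcal/mol at B3LYP-D3(BJ)/def2-TZVP: a shift of +4.1 kcal/mol. For this class (182 counted steps), the median shift is +5.2 kcal/mol and eight of ten fall between +4.1 kcal/mol and +6.1 kcal/mol; this step, one of those counted, lies at the lower end of that span. For a further step in this class, the class's rule gives that step's reaction energy at B3LYP-D3(BJ)/def2-TZVP as the one at B3LYP-D3(BJ)/def2-SVP plus 5.2 kcal/mol, give or take 1.1 kcal/mol, as far as that span reaches from the median; the margin tells how well the one level can stand in for the other in this class, not how accurate either is. Worked on this step, -44.1 kcal/mol plus 5.2 kcal/mol makes -38.9 kcal/mol; the calculation at B3LYP-D3(BJ)/def2-TZVP has -40.0 kcal/mol, a gap of 1.1 kcal/mol, inside the margin; without the median shift the two values lie 4.1 kcal/mol apart.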